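What is "the barrier" of the step `CN(C)C(=O)[CH:7]=[N+:9]=[N-:2].FC(F)C[C:3]#[CH:5]>>CN(C)C(=O)[C@@H:7]1[N:9]=[N:2][CH:5]=[C:3]1CC(F)F`, and how does its value depend on the level of theory?

Two bonds have to be made: C7-C3 joins the diazo carbon to the internal alkyne carbon, and N2-C5 joins the terminal nitrogen to the terminal alkyne carbon. Neither molecule loses an atom. C7-N9 drops to a single bond. C3-C5 is drawn triple in the alkyne and double in the product. The formal charges on N9 and N2 are gone in the product, where a double bond joins these two atoms. The five ring atoms of the product are C7, N9, N2, C5 and C3. C7 keeps its hydrogen and the dimethylamide group, and C3 keeps the difluoroethyl chain.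

The step drawn here, read from left to right, is a 1,3-dipolar cycloaddition of a diazo compound to an alkyne.

At the saddle point the reacting atoms form a ring of five atoms, and the shape is s-trans: the carbonyl oxygen on C7 stands on the side of its bond to C7 away from the double bond C7-N9.

Two things are open. How high does the saddle point stand above the two separated molecules? And how far does that figure move when the same structures are taken to other levels?

An answer needs its convention: the level is ωB97M-V/def2-TZVP//B3LYP-D3(BJ)/def2-SVP in the gas phase, the energies are given in electronic energy and a barrier is counted from the separated molecules, unless something else is named. In the calculation, this saddle point has a barrier that comes to 21.0 kcal/mol above the separated molecules, in electronic energy at ωB97M-V/def2-TZVP//B3LYP-D3(BJ)/def2-SVP in the gas phase.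

Now the structures stay fixed and the energy evaluation changes. Level after level on the same structures (the saddle point and the minima on both sides, from B3LYP-D3(BJ)/def2-SVP), the barrier in electronic energy above the separated molecules in the gas phase reads 14.0 kcal/mol at B3LYP-D3(BJ)/def2-SVP, 23.1 kcal/mol at M06-2X/def2-TZVP, 13.8 kcal/mol at PBE0-D3(BJ)/def2-SVP and 21.0 kcal/mol at ωB97M-V/def2-TZVP.

The reference for a shift is the level that produced the geometries. Set against B3LYP-D3(BJ)/def2-SVP, M06-2X/def2-TZVP//B3LYP-D3(BJ)/def2-SVP raises the barrier, counted from the separated molecules, by 9.1 kcal/mol; both barriers are in electronic energy in the gas phase. The second comparison has the same reference. Set against B3LYP-D3(BJ)/def2-SVP, PBE0-D3(BJ)/def2-SVP//B3LYP-D3(BJ)/def2-SVP moves the barrier, counted from the separated molecules, by 0.2 kcal/mol: the two values count as about the same; both barriers are in electronic energy in the gas phase.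

Where does the step lead? The step has a reaction energy of -48.6 kcal/mol between the minima at the two ends of the path, in electronic energy at ωB97M-V/def2-TZVP//B3LYP-D3(BJ)/def2-SVP in the gas phase. The same path has a reaction energy of -45.0 kcal/mol between the minima at the two ends of the path, in electronic energy at B3LYP-D3(BJ)/def2-SVP in the gas phase.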